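Which bonds change in the step `C[N+:6]([C-:2](c1ccc(Cl)cc1)[CH:8]=[CH2:4])=[CH2:3]>>C[N:6]1[C:2](c2ccc(Cl)cc2)=[CH:8][CH2:4][CH2:3]1`, and what barrier does the calculation find for it?

The step drawn here, read from left to right, is a 1,5-electrocyclisation of a C-vinyl azomethine ylide.

The bond to be made is C3-C4, between the two methylene ends of the open chain. No bond is broken outright: N6-C3 drops to a single bond, C8-C4 drops to a single bond, and C2-C8 rises to a double bond.

In the reactant, the atoms C3, N6, C2, C8 and C4 are linked in that order. N6 carries the formal positive charge and has three substituents: the methyl group, the methylene carbon C3 joined by a double bond, and C2 joined by a single bond. C2 carries the formal negative charge; besides N6, it is bonded to the para-chlorophenyl group and to C8. C8 bears one hydrogen and is doubly bonded to C4, the terminal methylene carbon. The molecule as drawn is neutral overall, and the aryl ring is its one ring. The methyl group on N6 and the para-chlorophenyl group on C2 keep their bonds through the step, and no hydrogen changes its carbon.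

The product has a new five-membered ring of N6, C2, C8, C4 and C3, closed by the C3-C4 bond. Both formal charges are gone: N6 is a neutral amine nitrogen bearing the methyl group, and C2 bears the para-chlorophenyl group and a double bond to C8 inside the ring. C3 and C4 are now ring methylene carbons.

On geometries from B3LYP-D3(BJ)/def2-SVP throughout: electronic energies in the gas phase, with barriers from the reactant at its lowest located minimum. Between M06-2X/def2-TZVP and ωB97M-V/def2-TZVP this step's barrier moves by -2.1 kcal/mol: from 11.1 kcal/mol to 9.0 kcal/mol. Over 93 steps of the class, computed alike, that change has a median of -1.6 kcal/mol; its middle eight tenths run from -2.4 kcal/mol to -1.4 kcal/mol: this step lies inside that span. The barrier at M06-2X/def2-TZVP with the class's median added came within 0.8 kcal/mol of the barrier at ωB97M-V/def2-TZVP in eight of ten or more of these steps: allow for as much on a next step of the class. For this step the sum is 9.5 kcal/mol and the barrier at ωB97M-V/def2-TZVP 9.0 kcal/mol: 0.5 kcal/mol apart, within the allowance; with nothing added the two barriers lie 2.1 kcal/mol apart; this step is itself among the 93 steps counted.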